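What sits on and next to the atoms that react? In the triazine `Cl[c:5]1nc[cH:7][n:1][n:3]1`, C5 bears a chlorine atom and has N3 and an unlabelled ring nitrogen as neighbours. C7 bears a hydrogen atom and has N1 and an unlabelled ring carbon as neighbours. N1 and N3 are bonded to each other and carry no group. In the alkyne `COc1cccc(C[C:8]#[CH:4])c1`, C4 is the terminal carbon and bears a hydrogen atom. C8 bears a methylene group, which links it to a benzene ring with a methoxy group in the meta position.

What is the step as drawn? It is `Cl[c:5]1nc[cH:7][n:1][n:3]1.COc1cccc(C[C:8]#[CH:4])c1>>COc1cccc(C[c:8]2[cH:7]cn[c:5](Cl)[cH:4]2)c1.[N:1]#[N:3]`.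

As drawn, from left to right, this step is a Diels-Alder reaction of a triazine or pyridazine with an alkyne in which dinitrogen leaves in the same kinetic step. From the saddle point the path followed at this level leads down to the aromatic ring and dinitrogen; at the bicyclic adduct's geometry, far below the saddle point, it crosses a nearly flat shelf, falling only a little, without stopping at a minimum: on this path cycloaddition and loss of dinitrogen are one step.

Which bonds change, and between which atoms? Two carbon-carbon bonds form. C5-C4 joins the chlorine-bearing carbon of the triazine to the terminal carbon of the alkyne, and C7-C8 joins the ring carbon beside N1 to the alkyne carbon that bears the methylene group. Two bonds break, C5-N3 and N1-C7. N1 and N3 leave the ring as dinitrogen, `N#N`, with a triple bond between them, and the alkyne's C4-C8 triple bond becomes an aromatic ring bond.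

What is new in the product? `COc1cccc(C[c:8]2[cH:7]cn[c:5](Cl)[cH:4]2)c1` holds a new six-membered ring, a pyridine whose one nitrogen is the unlabelled atom beside C5. In that ring C4 stands between C5 and C8. C4 and C7 each bear a hydrogen atom, C5 the chlorine atom and C8 the methylene group.

Both barriers are electronic energies in the gas phase, counted from the separated molecules, on geometries from B3LYP-D3(BJ)/def2-SVP. This step's barrier reads 16.5 kcal/mol at B3LYP-D3(BJ)/def2-SVP and 20.2 kcal/mol at B3LYP-D3(BJ)/def2-TZVP, a move by +3.7 kcal/mol. In its class the 296 steps computed alike have a median move of +3.5 kcal/mol; between +2.7 kcal/mol and +5.0 kcal/mol fall eight of ten moves: this step lies inside that span. On a next step computed alike the B3LYP-D3(BJ)/def2-SVP barrier and the class's median together estimate the barrier that B3LYP-D3(BJ)/def2-TZVP would give, allowance 1.5 kcal/mol: no fewer than eight of ten counted steps lay within the allowance. For this step the sum of 16.5 kcal/mol and the median is 20.0 kcal/mol; the barrier at B3LYP-D3(BJ)/def2-TZVP is 20.2 kcal/mol, 0.2 kcal/mol away, within the allowance; without the median the distance is 3.7 kcal/mol. This step is one of the 296 steps counted.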